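I start at the reactant end of the path, with what is drawn. The reaction is `CCOC(=O)[C:3]#[N+:1][S-:7].C[CH:9]=[O:2]>>CCOC(=O)[C:3]1=[N:1][S:7][C@H:9](C)[O:2]1`.

On the left stands `CCOC(=O)[C:3]#[N+:1][S-:7]`. I read it as a chain of three atoms: C3, N1, S7. C3 is joined to N1 by a triple bond. N1 is drawn with a formal plus, S7 with a formal minus. C3 also bears the ester group. The second molecule is `C[CH:9]=[O:2]`. C9 carries a methyl group and a hydrogen, and O2 is joined to C9 by a double bond.

As drawn, from left to right, this step is a 1,3-dipolar cycloaddition of a nitrile sulfide to a carbonyl group.

Now I go to the right side. The product `CCOC(=O)[C:3]1=[N:1][S:7][C@H:9](C)[O:2]1` holds a five-membered ring. Going round it I meet C3, N1, S7, C9 and O2. The ester group still stands on C3, and the methyl group still stands on C9. The formal plus and minus are gone.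

I compare the two sides atom by atom. O2 has a new partner in C3, so C3-O2 forms. C9 has a new partner in S7, so S7-C9 forms. That makes two new bonds, and they close the ring. C3-N1 is drawn triple on the left and double on the right. O2-C9 drops to a single bond. I settle on the two new bonds as the ones to watch along the path.

I fix my terms now. The charges are IAO charges and the bond orders are of Wiberg's kind, in the IAO basis. The setting, unless another is named: electronic energy, B3LYP-D3(BJ)/def2-SVP, the gas phase, with a barrier measured from the complex of the two partners.

I look at C3-O2 and S7-C9. 27% of the way along the stretch of the path in which the bonds change, the electronic energy at B3LYP-D3(BJ)/def2-SVP in the gas phase lies 9.6 kcal/mol above the complex of the two partners; C3-O2 measures 2.19 Å (bond order 0.13), S7-C9 measures 2.81 Å (0.15). The path has a single stage.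

Where does the transition state lie? The transition state is reached at 46% of the stretch of the path in which the bonds change.

How high is it? The climb comes out as a barrier of 12.1 kcal/mol in electronic energy above the complex of the two partners at B3LYP-D3(BJ)/def2-SVP in the gas phase. Beside it stands a barrier of 12.5 kcal/mol in electronic energy above the complex of the two partners at ωB97M-V/def2-TZVP//B3LYP-D3(BJ)/def2-SVP in the gas phase.

Is that transition state early or late? Early or late is judged here by the bond orders: on average the two forming bonds have come 32% of their way at the transition state (early under 40%, late over 60%), which makes it early; the place on the way, in per cent of the stretch, is a second measure.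

Back to C3-O2 and S7-C9. 49% of the way along the stretch of the path in which the bonds change, the electronic energy at B3LYP-D3(BJ)/def2-SVP in the gas phase lies 12.0 kcal/mol above the complex of the two partners; C3-O2 measures 1.90 Å (bond order 0.37), S7-C9 measures 2.61 Å (0.34).

From the point at 49% of that stretch the energy has 36.9 kcal/mol yet to fall to the minimum at the product end of the path. The calculation gives a reaction energy of -24.9 kcal/mol in electronic energy between the minima at the two ends of the path at B3LYP-D3(BJ)/def2-SVP in the gas phase. With the geometries unchanged, a better level, ωB97M-V/def2-TZVP, gives this step a reaction energy of -35.8 kcal/mol.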